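`C[N+:1](=[CH2:2])[CH2-:10].CC(=O)N[CH:5]=[CH2:6]`

The question is what an acetyl group on C2 does to the barrier and to the transition state of this ring-forming addition.

Both reactions share the alkene `[CH2:6]=[CH:5]NC(C)=O`, with its acetamido group on C5 and its unsubstituted methylene end, C6. Both dipoles carry a methyl group on N1 and an unsubstituted methylene end, C10. In both, two bonds form, C2-C6 and C10-C5, and a five-membered ring closes that holds N1, C2, C6, C5 and C10. The hydrogen member runs as `C[N+:1](=[CH2:2])[CH2-:10].CC(=O)N[CH:5]=[CH2:6]>>CC(=O)N[C@H:5]1[CH2:10][N:1](C)[CH2:2][CH2:6]1`. The acetyl member runs as `C/[N+:1]([CH2-:10])=[CH:2]/[C:9](C)=[O:7].CC(=O)N[CH:5]=[CH2:6]>>CC(=O)N[C@@H:5]1[CH2:10][N:1](C)[C@H:2]([C:9](C)=[O:7])[CH2:6]1`.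

The difference lies on C2: a hydrogen atom in one dipole, an acetyl group in the other. C2 takes up a new bond in the reaction. The change sits directly on a reacting atom, at one end of the dipole; C10 stands at the opposite end and N1 in the middle.

Two things are open. How high is the barrier in each member? And what happens at each new bond at the transition state, at the carbon that carries the change and at the opposite end of the dipole?

For the energies, unless something else is named, an energy here is an electronic energy at ωB97M-V/def2-TZVP on geometries from B3LYP-D3(BJ)/def2-SVP in the gas phase and a barrier is counted from the separated molecules. In the calculation, going from the hydrogen member to the acetyl member raises the barrier in electronic energy above the separated molecules at ωB97M-V/def2-TZVP//B3LYP-D3(BJ)/def2-SVP in the gas phase by 3.4 kcal/mol, from 1.4 kcal/mol to 4.8 kcal/mol.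

Now the transition states, one member beside the other. In what comes, by bond order is meant the Wiberg bond order in the IAO basis, at B3LYP-D3(BJ)/def2-SVP. The transition state is early in both members.

The acetyl group stands on C2. The bond to ask about at this point is C2-C6, which joins the changed carbon to the methylene end of the alkene. At that bond, C2-C6 at the transition state of the hydrogen member, 2.35 Å, is shorter than that bond at the transition state of the acetyl member, 2.40 Å. As for progress, the share of its change in bond order that C2-C6 has made at the transition state of the hydrogen member, 30%, and that at the transition state of the acetyl member, 29%, are about the same.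

Attention then turns to the opposite end of the dipole, where C10 meets C5, the alkene carbon that bears the acetamido group. There, C10-C5 at the transition state of the hydrogen member, 2.57 Å, is longer than that bond at the transition state of the acetyl member, 2.17 Å. As for progress, the share of its change in bond order that C10-C5 has made at the transition state of the hydrogen member, 25%, is smaller than that at the transition state of the acetyl member, 42%.

Each member can also be read by itself. For the hydrogen member, C2-C6 at the transition state of the hydrogen member, 2.35 Å, is shorter than C10-C5, 2.57 Å. For the acetyl member, C2-C6 at the transition state of the acetyl member, 2.40 Å, is longer than C10-C5, 2.17 Å.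

Both reactions end in the five-membered ring, the acetyl member with its group still on C2. For the end of the step, the calculation finds that the reaction energy in electronic energy between the separate, relaxed molecules of the two sides at ωB97M-V/def2-TZVP//B3LYP-D3(BJ)/def2-SVP in the gas phase for the acetyl member, -54.4 kcal/mol, is higher than that for the hydrogen member, -72.4 kcal/mol.

From the method behind the geometries comes a further pair of barriers: the barrier in electronic energy above the separated molecules at B3LYP-D3(BJ)/def2-SVP in the gas phase for the acetyl member, 1.5 kcal/mol, is higher than that for the hydrogen member, -2.0 kcal/mol.

Which of the distances at the transition state goes along with the barrier here?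

In this pair the lower barrier in electronic energy above the separated molecules at ωB97M-V/def2-TZVP//B3LYP-D3(BJ)/def2-SVP in the gas phase goes with the longer C10-C5 distance at the transition state.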